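`Cl[C:2]1=[CH:9][CH:8]=[CH:4]CC1.CC[C:6]#[C:3]C(C)=O`

Chlorine sits directly on C2, and C2 and C4 are the two ends of the diene in `Cl[C:2]1=[CH:9][CH:8]=[CH:4]CC1`, where C4 carries only hydrogen. Two methylene groups link these ends on the far side, giving a ring of six atoms. In `CC[C:6]#[C:3]C(C)=O` an ethyl group sits on C6 and an acetyl group on C3, the two carbons of the triple bond. The whole step as drawn is `Cl[C:2]1=[CH:9][CH:8]=[CH:4]CC1.CC[C:6]#[C:3]C(C)=O>>CC[C:6]1=[C:3](C(C)=O)[C@@:2]2(Cl)CC[C@@H:4]1[CH:8]=[CH:9]2`. C2-C3 and C4-C6 are the two new bonds. In the same step, C3-C6 drops to a double bond, C2-C9 and C8-C4 each drop to a single bond, and C9-C8 rises to a double bond.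

As drawn, from left to right, this step is a Diels-Alder reaction with an alkyne as the dienophile. Turning an acyl group about its bond to the alkyne carbon can give more than one saddle point, and only one of them is given here, so its barrier is not shown to be the lowest; in a check of twelve reactions of ester and ketone alkynes (b3lyp-d3bj with def2-svp, three starts each, one group turned) two or three were found, the next about as high as the lowest on ten.

The forecaster reasoned that the chlorine on C2 would donate lone-pair density into the diene. The forecaster mistakenly thought that the acetyl group would make C3 the better electrophilic site, which is in fact C6, the far carbon of the triple bond. An activated alkyne of this kind should meet the diene with a barrier lowered relative to an unactivated alkyne. The forecaster judged that a ring diene locked in its reactive shape would help as well. The forecaster expected the ethyl group on C6 to hinder the forming C4-C6 bond. The chlorine and the acetyl group would end up on adjacent carbons, and the forecaster expected that to push the barrier back up somewhat. For the reaction energy, the forecaster reasoned that trading two pi bonds for two new sigma bonds should make the step downhill in electronic energy, and it expected the chlorine, acetyl and ethyl groups to trim that gain.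

What follows is electronic energy at ωB97M-V/def2-TZVP on geometries from B3LYP-D3(BJ)/def2-SVP in the gas phase, with each barrier counted from the separated molecules, wherever nothing else is named. The calculation assigns the step a 20.3 kcal/mol barrier above the separated molecules, in electronic energy at ωB97M-V/def2-TZVP//B3LYP-D3(BJ)/def2-SVP in the gas phase. The blind forecast of 22.0 kcal/mol for the barrier in electronic energy above the separated molecules at ωB97M-V/def2-TZVP//B3LYP-D3(BJ)/def2-SVP in the gas phase turned out 1.7 kcal/mol too high, which counts as a hit.

The bare electronic energy is the first of several kinds of energy for this saddle point. Zero-point energy is the vibrational energy that every molecule retains in its lowest vibrational state. With that term the step shows a 21.6 kcal/mol barrier above the separated molecules, in electronic energy with zero-point energy at ωB97M-V/def2-TZVP//B3LYP-D3(BJ)/def2-SVP in the gas phase. The next kind is enthalpy, for which the step has a 21.0 kcal/mol barrier above the separated molecules, in enthalpy at ωB97M-V/def2-TZVP//B3LYP-D3(BJ)/def2-SVP in the gas phase. Free energy comes after it, and here the step has a 36.1 kcal/mol barrier above the separated molecules, in free energy (harmonic, 1 atm) at ωB97M-V/def2-TZVP//B3LYP-D3(BJ)/def2-SVP in the gas phase. The barrier, counted from the separated molecules, rises by 15.8 kcal/mol when free energy (harmonic, 1 atm) takes the place of electronic energy at B3LYP-D3(BJ)/def2-SVP in the gas phase. Treating the low modes after Grimme gives a 36.3 kcal/mol barrier above the separated molecules, in free energy (low modes after Grimme, 1 atm) at ωB97M-V/def2-TZVP//B3LYP-D3(BJ)/def2-SVP in the gas phase. The standard state is the last term to turn. The harmonic treatment then gives a 34.2 kcal/mol barrier above the separated molecules, in free energy (harmonic, 1 M) at ωB97M-V/def2-TZVP//B3LYP-D3(BJ)/def2-SVP in the gas phase. The treatment after Grimme gives a 34.4 kcal/mol barrier above the separated molecules, in free energy (low modes after Grimme, 1 M) at ωB97M-V/def2-TZVP//B3LYP-D3(BJ)/def2-SVP in the gas phase.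

From where is the barrier counted? Up to here every barrier has stood on the separated molecules. The two partners also form a complex, which is a zero of its own. Counted from there, the step has a 27.2 kcal/mol barrier above the complex of the two partners, in electronic energy at ωB97M-V/def2-TZVP//B3LYP-D3(BJ)/def2-SVP in the gas phase. The enthalpy from the same zero comes to a 26.6 kcal/mol barrier above the complex of the two partners, in enthalpy at ωB97M-V/def2-TZVP//B3LYP-D3(BJ)/def2-SVP in the gas phase. The free energy from this zero gives a 30.5 kcal/mol barrier above the complex of the two partners, in free energy (harmonic, 1 atm) at ωB97M-V/def2-TZVP//B3LYP-D3(BJ)/def2-SVP in the gas phase. The distance between the two zeros can also be stated directly. Counted from the complex of the two partners the barrier in electronic energy at B3LYP-D3(BJ)/def2-SVP in the gas phase is 10.0 kcal/mol higher than counted from the separated molecules. The depth of the complex is no sharp number here: in a double-zeta basis close partners borrow each other's basis functions, and that lowers both the complex and the transition state by a few kcal/mol against the separated molecules.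

The step leads to the product `CCC1=C(C(C)=O)[C@]2(Cl)C=C[C@H]1CC2`. The step has a reaction energy of -48.4 kcal/mol between the separate, relaxed molecules of the two sides, in electronic energy at ωB97M-V/def2-TZVP//B3LYP-D3(BJ)/def2-SVP in the gas phase. The blind forecast of -44.0 kcal/mol for the reaction energy in electronic energy between the separate, relaxed molecules of the two sides at ωB97M-V/def2-TZVP//B3LYP-D3(BJ)/def2-SVP in the gas phase turned out 4.4 kcal/mol too high. The path has a reaction energy of -39.4 kcal/mol between the minima at the two ends of the path, in electronic energy at ωB97M-V/def2-TZVP//B3LYP-D3(BJ)/def2-SVP in the gas phase. The same path shows a reaction energy of -35.9 kcal/mol between the minima at the two ends of the path, in electronic energy at B3LYP-D3(BJ)/def2-SVP in the gas phase.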